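`FC(F)(F)[C:8]([CH:7]=[C:6]=[O:5])=[O:4].C[C:3](c1cccc(Cl)c1)=[O:9]>>C[C@@:3]1(c2cccc(Cl)c2)[O:4][C:8](C(F)(F)F)=[CH:7][C:6](=[O:5])[O:9]1`

`Cl[C:8]([CH:7]=[C:6]=[O:5])=[O:4].C[C:3](c1cccc(Cl)c1)=[O:9]>>C[C@@:3]1(c2cccc(Cl)c2)[O:4][C:8](Cl)=[CH:7][C:6](=[O:5])[O:9]1`

The pair shown is made of two reactions of a single class: from left to right as drawn, a [4+2] cycloaddition of an alpha-oxoketene with a carbonyl compound to a 1,3-dioxin-4-one each time.

Same in both: the ketone, with a methyl group and a chlorophenyl ring on C3 and O9 doubly bonded to C3. It stands on the left-hand side of each reaction beside an alpha-oxoketene, in which C6 is doubly bonded to both O5 and C7, and C7 is bonded to C8, the carbonyl carbon that carries O4. The reaction drawn first is the trifluoromethyl member, the one drawn second the chloro member. Each has two molecules on the left and one on the right, a six-membered ring with two ring oxygens.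

The right-hand side has two bonds that the left-hand side lacks: O4-C3 and C6-O9 form, and they close the ring. No connection between atoms is gone in either reaction; what goes is double bonds. O4-C8 drops to a single bond, C3-O9 drops to a single bond, and C7-C6 drops to a single bond, while C8-C7 rises to a double bond. On the right, C3 holds both O4 and O9.

The one group that is changed sits on C8: a trifluoromethyl group in the trifluoromethyl member, a chlorine atom in the chloro member. On the left-hand side, that puts it on the carbonyl carbon, bonded to O4 and C7. On the right-hand side it stands on the ring atom between O4 and C7. On both sides, then, it sits directly on an atom whose bonds change.

Either member's reaction energy is a difference between the separate, relaxed molecules of the two sides: right-hand side less left-hand side; a difference of 1.0 kcal/mol or less is too close to call; above that, the lower reaction energy is the more negative or less positive one; in the solvent model no structure is relaxed again: reactants and products stand as optimised in the gas phase; only the medium changes; the reaction energies stay electronic and at B3LYP-D3(BJ)/def2-SVP.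

The trifluoromethyl member's reaction energy in the gas phase amounts to -28.9 kcal/mol, the chloro member's to -17.5 kcal/mol, so that the trifluoromethyl member lies 11.4 kcal/mol lower.

In a conductor-like polarizable continuum model of toluene, -27.1 kcal/mol is computed as the reaction energy of the trifluoromethyl member, -16.1 kcal/mol as that of the chloro member: a difference of 11.0 kcal/mol, and the trifluoromethyl member lies lower.

Run the chloro member's reaction forwards and the trifluoromethyl member's backwards, on paper: the energy of that exchange is the chloro member's reaction energy less the trifluoromethyl member's.

From the gas phase to the conductor-like model of toluene, +1.8 kcal/mol is the shift of the trifluoromethyl member's reaction energy and +1.4 kcal/mol that of the chloro member's: the difference goes from +11.4 kcal/mol to +11.0 kcal/mol, a change of 0.4 kcal/mol.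

Within the class (824 counted pairs from 468 reactions), the median sizes are 0.9 kcal/mol for the shift of a reaction energy and 0.3 kcal/mol for the change of a difference; in eight pairs out of ten the change stays at 0.6 kcal/mol or less; ranking is possible in the gas phase for 551 pairs: in the conductor-like model of toluene the ranking comes out the same in 524, opposite in none, too close to call in 27; that count includes this pair.

On a further pair from this class, no correction is applied: the difference in the gas phase is taken over in the conductor-like model of toluene, and eight times out of ten that misses by 0.6 kcal/mol or less; of the 551 ranked pairs the ranking survives in 524; the 0.3 kcal/mol of a difference compares with 0.9 kcal/mol for a reaction energy on its own: at least double; what is measured is the change of medium, not the error of the continuum model.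

Carried over unchanged, this pair's difference would be off by 0.4 kcal/mol, within the 0.6 kcal/mol allowed; in the gas phase as in the conductor-like model of toluene, the lower reaction energy belongs to the trifluoromethyl member.

How often such an estimate holds was counted on some computed cases of the class; for further cases it may hold less often.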